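Let us begin on the board with the six-membered ring of `C[c:5]1[n:10][n:7][cH:6][n:2][n:8]1`. Going round it we pass C5, N10, N7, C6, N2 and N8: four nitrogens and two carbons, with the two carbons opposite each other. C5 carries a methyl group, and C6 carries only a hydrogen. Each ring carbon has two nitrogen neighbours: N8 and N10 flank C5, while N2 and N7 flank C6.

Now the partner, `[CH2:1]=[C:9](C)COC`. Its double bond joins C1 and C9. C1 is a bare methylene end. C9 carries a methyl group and a methoxymethyl group, so both substituents of this alkene stand on one carbon.

In the product, `COC[C@@:9]1(C)[CH2:1][C@:5]2(C)[N:8]=[N:2][C@H:6]1[N:7]=[N:10]2`, C5 is bonded to C1 and C6 is bonded to C9, so C1 and C9 now bridge C5 and C6. Two bonds form, C5-C1 and C6-C9. C1-C9 drops to a single bond. The ring bonds C5-N8, C5-N10, N2-C6 and N7-C6 drop to single bonds. N8-N2 rises to a double bond, and N10-N7 rises to a double bond.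

The step drawn here, read from left to right, is a Diels-Alder reaction of an azine with an alkene.

Two questions now stand on the board. Where along the path does the transition state lie? And do C5-C1 and C6-C9 change together, or one after the other? To follow the path we need two conventions. Unless something else is named, an energy here is an electronic energy at B3LYP-D3(BJ)/def2-SVP in the gas phase, and a barrier is counted from the complex of the two partners. By bond order is meant the Wiberg bond order in the IAO basis.

Where, then, is the transition state? The transition state comes at 53% of the stretch of the path in which the bonds change. At that top we look at the two new carbon-carbon contacts, each with its distance and its bond order. At 53% of the stretch of the path in which the bonds change the electronic energy at B3LYP-D3(BJ)/def2-SVP in the gas phase is 16.6 kcal/mol above the complex of the two partners, with C5-C1 at 2.09 Å (bond order 0.41), C6-C9 at 2.20 Å (0.33).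

How high is this top? The climb comes out as a barrier in electronic energy above the complex of the two partners at B3LYP-D3(BJ)/def2-SVP in the gas phase that comes to 16.6 kcal/mol. Beside it stands a barrier in electronic energy above the complex of the two partners at ωB97M-V/def2-TZVP//B3LYP-D3(BJ)/def2-SVP in the gas phase that comes to 18.4 kcal/mol.

What sort of transition state do we have on the board? Judged by how far the bond changes have come, the transition state is early.

And the two new bonds? For each one we ask where on the stretch its midpoint of change lies. C5-C1 reaches half of its change at 57% of the stretch of the path in which the bonds change. C6-C9 reaches half of its change at 63% of that stretch.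

Does the path fall into parts? The path has a single stage.

Now we go on past the top and look at the same two carbon-carbon contacts once more, toward the close of the stretch. At 97% of the stretch of the path in which the bonds change the electronic energy at B3LYP-D3(BJ)/def2-SVP in the gas phase is 8.3 kcal/mol below the complex of the two partners, with C5-C1 at 1.63 Å (bond order 0.89), C6-C9 at 1.72 Å (0.83). At 97% of that stretch the path is not yet at its end: the energy there lies 5.8 kcal/mol above the minimum at the product end of the path. The step comes out with a reaction energy of -14.1 kcal/mol in electronic energy between the minima at the two ends of the path at B3LYP-D3(BJ)/def2-SVP in the gas phase. For steps of this kind the more reliable ωB97M-V/def2-TZVP puts the reaction energy about 6 kcal/mol lower than B3LYP-D3(BJ)/def2-SVP does, which would make it about -20 kcal/mol for this step.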